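A: The bond that turns joins a carbonyl carbon to an amide nitrogen carrying a hydrogen and an aromatic ring. Look at `C1(CCC(c2cc[c:3]([NH:5][C:1]([C@@H:2](Cl)CC)=[O:6])cc2)=NN1)=O`, molecule A, and `[NH:11]([C:13](=[O:10])[c:9]1scc[cH:14]1)[c:7]1[cH:8]c2c(nc1)[nH]c(c2)C(OC)=O`, molecule B.

B: The step, each time, is a rotation about the bond from carbon to nitrogen of an N-aryl amide. At C1-N5 the carbonyl carbon holds C2, a saturated carbon with chlorine and an ethyl chain, and N5 holds a benzene ring through C3, with a dihydropyridazinone ring at its para position.

A: At C13-N11 the carbonyl carbon holds a thiophene ring through C9, and N11 holds C7 of a pyridine ring fused to a pyrrole ring with a methyl ester. Alike at the axis are the carbonyl oxygen, the hydrogen on nitrogen and the aromatic carbon on nitrogen. They differ at the carbonyl carbon, whose outer neighbour is saturated in molecule A and aromatic in molecule B.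

B: Where do the numbers come from?

A: The structures and energies were obtained with OrbMol v2 (a neural network potential).

B: Begin with molecule A. Which groups move?

A: C3 and H5 of molecule A trade places: C3 is on the side of O6 in the form it leaves, H5 in the form it reaches. The group joined through C2-C1 of molecule A turns as well, and N5-C3 of molecule A turns as well on the way.

B: And the axis itself?

A: In the form it leaves C1-N5 of molecule A is 1.35 Å, at the saddle point 1.44 Å, in the form it reaches 1.37 Å.

B: Now the energies.

A: Energies are gas-phase electronic energy, counted from the starting minimum.

B: The search gives a barrier of 18.5 kcal/mol for molecule A.

A: One starting conformer of each molecule was followed.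

B: The end of molecule A lies 5.5 kcal/mol above the start.

A: OrbMol v2 was trained to match ωB97M-V with def2-TZVPD.

B: Turn to molecule B. Which groups move there?

A: The side of O10 of molecule B is held by C7 in the form it leaves and by H11 in the form it reaches. At the saddle point C7 and H11 of molecule B straddle the carbonyl plane and lean toward O10. The group joined through C7-N11 of molecule B turns as well.

B: What do the geometries give?

A: C13-N11 of molecule B is 1.37 Å in the form it leaves, 1.45 Å in the transition state and 1.37 Å in the form it reaches. In the form it leaves the dihedral angle O10-C13-N11-H11 of molecule B is about 175°, at the saddle point 67°, in the form it reaches about 0°. The total of the bond angles around N11 of molecule B goes from 360° in the form it leaves to about 335° at the saddle and to 358° in the form it reaches. The tilt about C7-N11, counted from flat, of molecule B is about 5° in the form it leaves, about 40° at the saddle and about 65° in the form it reaches.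

B: And the energies?

A: The path crosses a saddle point 13.4 kcal/mol above the start for molecule B, leaving 10.9 kcal/mol for the reverse step of molecule B. The step of molecule B ends 2.5 kcal/mol above its start.

B: How do the barriers compare?

A: The barrier of molecule A is 5.1 kcal/mol higher than that of molecule B.

B: Does that gap come from the axis alone?

A: These molecules differ in more than the groups beside the axis.

B: How far did the search go?

A: One way over the top was located in each molecule, and more may exist.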